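On seeing `C/[N:5]=[N+:2](\C)[N-:8]C(=O)CC#N.CO[C:6]#[CH:9]>>CO[C:6]1=[CH:9][N:5](C)[N:2](C)[N:8]1C(=O)CC#N`, a forecaster would fix on the chain of three nitrogens and would read it as a dipole. The step drawn here, read from left to right, is a 1,3-dipolar cycloaddition of an azimine to an alkyne. Partner A is `C/[N:5]=[N+:2](\C)[N-:8]C(=O)CC#N`, which bears N2, N5 and N8, and partner B is `[CH:9]#[C:6]OC`, which bears C6 and C9. In the drawing, N2 carries the positive formal charge and a methyl group, while N8 carries the negative formal charge and the cyanoacetyl group. N5 bears the other methyl group and is joined to N2 by a double bond. In partner B a triple bond joins C9, which bears a hydrogen, to C6, which bears the methoxy group. N5-C9 forms and N8-C6 forms, so a ring of five atoms closes. In the product N5-N2 drops to a single bond, and a double bond joins C6 to C9.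

The forecaster reasoned that the oxygen of the methoxy group would push electron density onto C9 and would leave C6 comparatively poor. It expected C9 to reach toward N5 as the electrophilic end of the chain. It also expected N8 to close onto C6 with its negative charge spread into the carbonyl group. The forecaster concluded that this clear match at one pair of atoms would make the transition state distinctly asynchronous. N5-C9 was thought to be the more advanced bond because the most nucleophilic carbon should meet the most electrophilic nitrogen there. N8-C6 was expected to trail because the acyl group should temper the nucleophilicity of N8 and the methoxy group should make C6 less inviting. On the energy, the forecaster reasoned that the acyl group would flatten the dipole and would stabilize its ground state. That effect should raise the barrier, and the polarity match with partner B should compensate for it. The forecaster pictured a dipole that would have begun to bend around a ring that would still be open. It concluded that the transition state would be central.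

The calculation starts from the same two structures. The path runs in one stage. For the frontier orbitals of partner A, the calculation places the HOMO of partner A at -6.9 eV at B3LYP-D3(BJ)/def2-SVP and the LUMO of partner A at -2.3 eV at B3LYP-D3(BJ)/def2-SVP. Partner B has the HOMO of partner B at -6.6 eV at B3LYP-D3(BJ)/def2-SVP and the LUMO of partner B at 1.3 eV at B3LYP-D3(BJ)/def2-SVP. Of the two possible pairings, the gap from the HOMO of partner A to the LUMO of partner B at B3LYP-D3(BJ)/def2-SVP, 8.2 eV, is larger than the gap from the HOMO of partner B to the LUMO of partner A at B3LYP-D3(BJ)/def2-SVP, 4.4 eV.

The geometry comes next. The path ends with an N5-C9 distance of 1.41 Å at the product end of the path and an N8-C6 distance of 1.46 Å. The optimised saddle point has an N5-C9 distance of 2.05 Å at the transition state. The forecast of 2.15 Å for N5-C9 came out 0.10 Å too long, which counts as a hit. At the nitrogen that bears the acyl group, the same structure shows an N8-C6 distance of 2.41 Å. The forecast of 2.45 Å for N8-C6 came out 0.04 Å too long, which counts as a hit.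

Lengths alone leave open how much bonding has developed, and bond orders address that question. Bond orders are Wiberg bond orders in the IAO basis and charges are IAO charges, at B3LYP-D3(BJ)/def2-SVP. The two new contacts carry an N5-C9 bond order of 0.38 at the transition state and an N8-C6 bond order of 0.20. Within the reacting ring, the bonds of the two partners carry an N5-N2 bond order of 1.34, a C9-C6 bond order of 2.33 and an N2-N8 bond order of 1.20. N5-C9 has covered 35% of the way to its product bond order, and N8-C6 has covered 21% of the way to its product bond order. On average the two forming bonds stand at 28% of their change in bond order. The blind forecast that the transition state would be central does not hold: this is an early transition state.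

Charge also moves between the two molecules on the way to the saddle point. There, partner B has given up 0.08 e of charge at the transition state, and partner A has taken up 0.08 e of charge at the transition state. At the terminal atoms of the chain, the computed path has a charge of -0.24 e on N5 at the reactant end of the path and a charge of -0.17 e on N5 at the transition state. For the nitrogen that bears the acyl group, it has a charge of -0.33 e on N8 at the reactant end of the path and a charge of -0.31 e on N8 at the transition state.

The remaining question is energy. Unless something else is named, an energy here is a free energy (low modes after Grimme, 1 atm) at ωB97M-V/def2-TZVP on geometries from B3LYP-D3(BJ)/def2-SVP in the gas phase, and a barrier is counted from the complex of the two partners. The step as a whole comes with a -45.5 kcal/mol reaction energy in free energy (low modes after Grimme, 1 atm) between the minima at the two ends of the path at ωB97M-V/def2-TZVP//B3LYP-D3(BJ)/def2-SVP in the gas phase. For the passage over the saddle point, the calculation arrives at a barrier of 20.9 kcal/mol in free energy (low modes after Grimme, 1 atm) above the complex of the two partners at ωB97M-V/def2-TZVP//B3LYP-D3(BJ)/def2-SVP in the gas phase. The blind forecast of 18.0 kcal/mol for the barrier in free energy (low modes after Grimme, 1 atm) above the complex of the two partners at ωB97M-V/def2-TZVP//B3LYP-D3(BJ)/def2-SVP in the gas phase came out 2.9 kcal/mol too low.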